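The bonds to make and break can be read from `COC[CH2:5][C:2][N:6](C)C>>COC/[CH:5]=[CH:2]/[N:6](C)C`: H5-C2 forms and H5-C5 breaks. H5 moves from C5 to the neighbouring atom C2, which carries no hydrogen in the reactant and is bonded to C5 and N6 alone. In the product C2 holds the former H5, and C5-C2 rises to a double bond. The methoxymethyl group stays on C5 and the dimethylamino group stays on C2. The step drawn here, read from left to right, is a 1,2-shift of hydrogen in a singlet carbene.

How high is the saddle point that lies between these two structures? One saddle point can be quoted as several numbers, all of them correct, so the convention comes first. Here energies are given in electronic energy at ωB97M-V/def2-TZVP//B3LYP-D3(BJ)/def2-SVP in the gas phase and a barrier is counted from the reactant at its lowest located minimum, unless something else is named. Counted that way, the climb for H5 comes to a 31.1 kcal/mol barrier in electronic energy above the reactant at its lowest located minimum at ωB97M-V/def2-TZVP//B3LYP-D3(BJ)/def2-SVP in the gas phase.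

Does that number move when the structures stay as they are and only the level of the energy is exchanged? Four levels can be set beside each other on one and the same set of structures. On the geometries optimised at B3LYP-D3(BJ)/def2-SVP, the saddle point's and those of the minima on both sides, the barrier in electronic energy above the reactant at its lowest located minimum in the gas phase comes to 29.1 kcal/mol at B3LYP-D3(BJ)/def2-SVP, 28.3 kcal/mol at PBE0-D3(BJ)/def2-TZVP, 30.8 kcal/mol at ωB97X-D/def2-TZVP and 31.1 kcal/mol at ωB97M-V/def2-TZVP.

How far does each of the other values lie from the one at the level that produced the structures? Two comparisons settle this question, taken one at a time. In the first, going from B3LYP-D3(BJ)/def2-SVP to PBE0-D3(BJ)/def2-TZVP//B3LYP-D3(BJ)/def2-SVP, in electronic energy in the gas phase, moves the barrier, counted from the reactant at its lowest located minimum, by 0.8 kcal/mol: the two values count as about the same. In the second, going from B3LYP-D3(BJ)/def2-SVP to ωB97X-D/def2-TZVP//B3LYP-D3(BJ)/def2-SVP, in electronic energy in the gas phase, raises the barrier, counted from the reactant at its lowest located minimum, by 1.7 kcal/mol.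

One question remains open: where does the step lead, with the former H5 on C2 and the new double bond in place? The path shows a -33.5 kcal/mol reaction energy in electronic energy between the minima at the two ends of the path at B3LYP-D3(BJ)/def2-SVP in the gas phase. The step closes with a -29.9 kcal/mol reaction energy in electronic energy between the minima at the two ends of the path at ωB97M-V/def2-TZVP//B3LYP-D3(BJ)/def2-SVP in the gas phase.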